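Student: What happens at the atoms in this step, `c1cc([C:2](c2ccoc2)=[O+:3][O-:4])co1.[OH2:5]>>c1cc([C:2](c2ccoc2)([O:3][OH:4])[OH:5])co1`, and what do I carry to the next one of its kind?

Tutor: Start at C2, which carries two furan rings, each a five-membered ring of four carbons and one oxygen. Each ring is bonded to C2 through a ring carbon that has no bond to the ring oxygen. C2 also has a double bond to O3, which bears the positive formal charge. O3 is singly bonded to O4, the end atom of the chain, which bears the negative formal charge. The other molecule on the left is water, with O5 as its oxygen and H5 as the hydrogen that reacts. As drawn, from left to right, this step is an addition of the O-H bond of a single water or alcohol molecule across a carbonyl oxide, computed in the gas phase. On the product side, two bonds are new: C2-O5 forms between the carbon and the water oxygen, and O4-H5 forms at the end of the chain. One bond is gone: O5-H5 breaks, as H5 passes from O5 to O4. C2-O3 drops to a single bond. The product is one neutral molecule with no formal charges, and C2 bears a hydroxy group through O5 and a hydroperoxy group through O3.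

By reaction energy is meant the difference between the separate, relaxed molecules of the two sides; one set of geometries, optimised at B3LYP-D3(BJ)/def2-SVP, serves both levels; the energies are electronic, in the gas phase. The reaction energy of this step is -35.7 kcal/mol at M06-2X/def2-TZVP, -35.4 kcal/mol at ωB97M-V/def2-TZVP; the shift is +0.3 kcal/mol. Within the class, over 124 counted steps, shifts run from +0.6 kcal/mol to +2.2 kcal/mol in eight cases of ten, with a median of +1.6 kcal/mol; this step, one of those counted, lies under that span. With a further step of this class in hand, add 1.6 kcal/mol to the value at M06-2X/def2-TZVP, and the result estimates that step's reaction energy at ωB97M-V/def2-TZVP, give or take 1.0 kcal/mol, that span's farthest reach from its median; such a margin covers the move from one level to the other and says nothing of the error left at the second; 1.0 kcal/mol of margin on a median of 1.6 kcal/mol is more than half: what carries to a further step is the direction of the shift more than its size. On this step: -35.7 kcal/mol plus 1.6 kcal/mol gives -34.1 kcal/mol; the value computed at ωB97M-V/def2-TZVP is -35.4 kcal/mol; the two values lie 1.3 kcal/mol apart, outside the margin; without the median shift the two values lie 0.3 kcal/mol apart: on this step the rule widens the gap.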